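Let us write the step on the board: `COC(=O)C[N+:7](=[CH2:2])[O-:6].FC(F)(F)[CH:8]=[CH2:4]>>COC(=O)C[N:7]1[CH2:2][CH2:4][C@H:8](C(F)(F)F)[O:6]1`. Two bonds have to be made, C2-C4 and O6-C8. As drawn, none of the bonds breaks outright. C2-N7 drops to a single bond. C4-C8 drops to a single bond as well.

Now the atoms themselves. C2 is the methylene end of the nitrone and is bonded to N7, which carries the positive formal charge and the chain with the ester group. O6 is bonded to N7 and carries the negative formal charge. On the alkene, C4 is the methylene end and C8 carries the trifluoromethyl group. C2 meets C4, O6 meets C8, and the product ring holds five atoms: N7, C2, C4, C8 and O6.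

As drawn, from left to right, this step is a 1,3-dipolar cycloaddition of a nitrone to an alkene.

The saddle point in hand is exo, and at it the reacting atoms form a ring of five atoms. That saddle point and the minima on both sides were optimised at B3LYP-D3(BJ)/def2-SVP, and every other level we discuss is a single point on those geometries. We have three questions for the board. How high is the barrier at the level of the geometries? What does the reaction energy come to? And how far do those numbers differ from level to level?

For everything that comes next, energies are given in electronic energy at B3LYP-D3(BJ)/def2-SVP in the gas phase and a barrier is counted from the separated molecules, unless something else is named. The calculation finds a 2.6 kcal/mol barrier above the separated molecules, in electronic energy at B3LYP-D3(BJ)/def2-SVP in the gas phase. Alongside it stands a reaction energy that comes to -36.6 kcal/mol between the separate, relaxed molecules of the two sides, in electronic energy at B3LYP-D3(BJ)/def2-SVP in the gas phase.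

Let us take PBE0-D3(BJ)/def2-SVP next, with the basis set unchanged. What does it make of the saddle point? Set against B3LYP-D3(BJ)/def2-SVP, PBE0-D3(BJ)/def2-SVP//B3LYP-D3(BJ)/def2-SVP lowers the barrier, counted from the separated molecules, by 1.5 kcal/mol; both barriers are in electronic energy in the gas phase. The step then has a 1.1 kcal/mol barrier above the separated molecules, in electronic energy at PBE0-D3(BJ)/def2-SVP//B3LYP-D3(BJ)/def2-SVP in the gas phase. From the other starting point, the same saddle point has a 5.3 kcal/mol barrier above the complex of the two partners, in electronic energy at PBE0-D3(BJ)/def2-SVP//B3LYP-D3(BJ)/def2-SVP in the gas phase. Keep basis-set superposition in mind: with a double-zeta basis, partners that sit close use each other's basis functions, so the complex and the saddle point both come out a few kcal/mol too low relative to the separated molecules. And the product side? It comes in with a reaction energy that comes to -44.1 kcal/mol between the separate, relaxed molecules of the two sides, in electronic energy at PBE0-D3(BJ)/def2-SVP//B3LYP-D3(BJ)/def2-SVP in the gas phase.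

The remaining level is PBE0-D3(BJ)/def2-TZVP, which keeps the name of the functional and changes the basis set. How high is the barrier now? The single points give a 5.9 kcal/mol barrier above the separated molecules, in electronic energy at PBE0-D3(BJ)/def2-TZVP//B3LYP-D3(BJ)/def2-SVP in the gas phase. Set against B3LYP-D3(BJ)/def2-SVP, PBE0-D3(BJ)/def2-TZVP//B3LYP-D3(BJ)/def2-SVP raises the barrier, counted from the separated molecules, by 3.3 kcal/mol; both barriers are in electronic energy in the gas phase. Over the whole step, the calculation has a reaction energy that comes to -38.3 kcal/mol between the separate, relaxed molecules of the two sides, in electronic energy at PBE0-D3(BJ)/def2-TZVP//B3LYP-D3(BJ)/def2-SVP in the gas phase.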